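As drawn, the diene `Cl/[CH:7]=[CH:3]/[CH:4]=[CH2:9]` carries a chlorine atom on one terminus, C7, while its other terminus, C9, is a plain methylene end. The inner carbons C3 and C4 bear only hydrogen. The alkene `N#C/[CH:1]=[CH:6]\C#N` has one cyano group on C1 and one on C6, and the two cyano groups stand cis across the double bond. Two bonds form: C9-C1 is a new bond, and C7-C6 is a new bond as well, so a six-membered carbocycle closes. In the drawn product C9-C4 drops to a single bond, C3-C7 drops to a single bond, C1-C6 drops to a single bond, and C4-C3 rises to a double bond.

The same six bonds change on both paths, and the fork lies in the way the two molecules meet. The paths go by the names exo and endo. The exo path ends at `N#C[C@@H:6]1[C@@H:7](Cl)[CH:3]=[CH:4][CH2:9][C@@H:1]1C#N` and the endo path at `N#C[C@@H:6]1[C@H:7](Cl)[CH:3]=[CH:4][CH2:9][C@@H:1]1C#N`. The two products differ in the configuration at C7, the carbon that bears chlorine, relative to the two carbons that bear the cyano groups. In each case the reacting atoms form a ring of six atoms at the transition state.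

What would one expect from the structures alone? The forecaster reasoned that the cyano groups, being linear and thin, would offer the diene a small attractive contact in the endo arrangement at no price. It thought that the chlorine on C7 would hardly tell the two orientations apart, with at most a weak repulsion against the neighbouring cyano group on C6 in the endo form. The exo arrangement was expected to give up the attractive contact and receive nothing in return. The forecaster expected that the endo path would have the lower barrier, by a margin thinned by the slender cyano groups and the chlorine contact.

A convention for the energies is needed at this point: what follows is electronic energy at ωB97M-V/def2-TZVP on geometries from B3LYP-D3(BJ)/def2-SVP in the gas phase wherever nothing else is named, with each barrier counted from the separated molecules. On the question of the two barriers, the blind forecast that the endo path would have the lower barrier does not hold: the barrier in electronic energy above the separated molecules at ωB97M-V/def2-TZVP//B3LYP-D3(BJ)/def2-SVP in the gas phase on the endo path, 18.0 kcal/mol, and that on the exo path, 18.4 kcal/mol, are about the same.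

The gap itself can be stated directly: the barrier in electronic energy above the separated molecules at ωB97M-V/def2-TZVP//B3LYP-D3(BJ)/def2-SVP in the gas phase of the exo path and that of the endo path lie 0.4 kcal/mol apart, which counts as about the same. For the ranking of the two, the endo path and the exo path lie too close to name a winner.

The next matter is what the two saddle points look like. For the terms used, bond orders are Wiberg bond orders in the IAO basis and charges are IAO charges, at B3LYP-D3(BJ)/def2-SVP. With respect to their place along the reaction coordinate, the transition state is early in both paths. Set side by side atom by atom and bond by bond, the two paths are about the same in the share of its change in bond order that C9-C1 has made, the share of its change in bond order that C7-C6 has made, the charge on C9, the charge on C7, the charge on C1 and the charge on C6, all at the transition state.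

The product side is a separate question. According to the calculation, the reaction energy in electronic energy between the separate, relaxed molecules of the two sides at ωB97M-V/def2-TZVP//B3LYP-D3(BJ)/def2-SVP in the gas phase on the exo path, -48.7 kcal/mol, is lower than that on the endo path, -46.4 kcal/mol.

It remains to ask how the barriers look at the level used for the geometries, and there the barrier in electronic energy above the separated molecules at B3LYP-D3(BJ)/def2-SVP in the gas phase on the endo path, 12.1 kcal/mol, and that on the exo path, 12.2 kcal/mol, are about the same.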